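The bonds to be made and broken lie between the labelled atoms of this reaction: `O[CH:6]=[CH2:3].[H]/N=[CH:5]/[NH:7]C>>[H]/N=[CH:5]/[CH2:3][CH:6](O)[NH:7]C`. In this step a carbon-carbon bond forms, a carbon-nitrogen bond forms, a carbon-nitrogen bond breaks and a carbon-carbon double bond becomes a single bond; the steps of its class, steps that start from two molecules, taken from a public data set and computed anew, all share this pattern of bonds between the same elements. The class takes in which changing bonds share an atom and leaves out all else in a structure; in size the members go up to 10 non-hydrogen atoms. One partner is vinyl alcohol, a two-carbon unit in which C6 carries the hydroxyl group and one hydrogen, while C3 is a methylene end with two hydrogens. The other partner is a formamidine: C5 carries one hydrogen, a double bond to an imine nitrogen that has its own hydrogen, and a single bond to N7, and N7 carries a methyl group and one hydrogen. C5-C3 forms, linking the formamidine carbon to the methylene end of the alkene. N7-C5 breaks, and the methylamino group comes off C5. N7-C6 forms, and that group lands on the carbon with the hydroxyl group. C6-C3 drops to a single bond. At the saddle point the reacting atoms C5, C3, C6 and N7 form a ring of four atoms. The product is an open chain: C5 now bears C3 in place of N7, C3 sits as a methylene between C5 and C6, and C6 bears the hydroxyl group and N7 on the same carbon. The geometries come from B3LYP-D3(BJ)/def2-SVP; the barriers, electronic energies in the gas phase, count from the separated molecules. This step's barrier is 54.2 kcal/mol at M06-2X/def2-TZVP and 54.5 kcal/mol at ωB97M-V/def2-TZVP: it moves by +0.3 kcal/mol. Over 217 steps of the class, computed alike, that change has a median of -0.9 kcal/mol; its middle eight tenths run from -2.0 kcal/mol to +0.2 kcal/mol: this step lies over the upper end of that span. A median move of -0.9 kcal/mol is less than the scatter around it: the allowance counts for more than the median; what carries over to a next step computed alike is the barrier at M06-2X/def2-TZVP plus the class's median, with an allowance of 1.1 kcal/mol, as an estimate of the barrier at ωB97M-V/def2-TZVP: of the steps counted, eight of ten or more bear that out. With nothing added this step's barriers at M06-2X/def2-TZVP and at ωB97M-V/def2-TZVP lie 0.3 kcal/mol apart; once the median is added the distance is 1.2 kcal/mol (the sum: 53.3 kcal/mol): outside the allowance; here the barrier at M06-2X/def2-TZVP taken as it is lies nearer than the sum. This step belongs to the 217 steps counted.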